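In both reactions the same alcohol, `CCO`, hands two hydrogens to a ketone in one step, and `CCO` leaves as `CC=O`. The methoxycarbonyloxy member is drawn in full as `C[CH2:8][OH:2].COC(=O)OC[C:9](C)=[O:1]>>C[CH:8]=[O:2].COC(=O)OC[C@H:9](C)[OH:1]`, and the cyclobutyl member uses the same labels on its reacting atoms. H8 moves from C8 to C9, and H2 moves from O2 to O1. H8-C9 and H2-O1 form, while H8-C8 and O2-H2 break. C8-O2 rises to a double bond and C9-O1 drops to a single bond.

What changes is one group on the ketone. The methoxycarbonyloxy member starts from `COC(=O)OC[C:9](C)=[O:1]`, the cyclobutyl member from `C[C:9](=[O:1])CC1CCC1`. In each ketone C9 carries a methyl group and a methylene group, and the varied group hangs on that methylene. The methylene stands between the varied group and C9, and the varied group sits on no atom that gains or loses a bond.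

That leaves three plain questions. How high is the barrier in each reaction? How far has each of the four bonds come at the transition state? Where does each reaction end?

Take the barrier to begin with. Here the level is ωB97M-V/def2-TZVP//B3LYP-D3(BJ)/def2-SVP in the gas phase, energies are told in electronic energy and a barrier is measured from the separated molecules, save where something else is named. From the methoxycarbonyloxy member to the cyclobutyl member the barrier in electronic energy above the separated molecules at ωB97M-V/def2-TZVP//B3LYP-D3(BJ)/def2-SVP in the gas phase goes up by 1.9 kcal/mol, from 28.9 kcal/mol to 30.8 kcal/mol.

Now the transition states, and here by bond order is meant the Wiberg bond order in the IAO basis, at B3LYP-D3(BJ)/def2-SVP. Start at C9, the reacting carbon beside the methylene that bears the varied group. H8 lands on C9 as it comes off C8. For this pair of bonds, H8-C8 and H8-C9 are about equally far along at the transition state of the cyclobutyl member. Then comes the oxygen side, where H2 passes from O2 to O1, and H2-O1 and O2-H2 are about equally far along at the transition state of the cyclobutyl member. Across the two sides, at the transition state of the cyclobutyl member, O2-H2 and H8-C9 are about equally far along. The methoxycarbonyloxy member gets the same question for all four bonds at once, and H8-C9, H2-O1, H8-C8 and O2-H2 are about equally far along at the transition state of the methoxycarbonyloxy member.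

Setting the two structures side by side, the two members are about the same in the H8-C9 distance, the H2-O1 distance, the H8-C8 distance, the O2-H2 distance, the mean share of their change in bond order that the four forming and breaking bonds have made and the synchronicity, all at the transition state. As for the place of the saddle point along the path, the transition state is central in both members.

Next, the end of the step, with each ketone reduced and the aldehyde released. The reaction energy in electronic energy between the separate, relaxed molecules of the two sides at ωB97M-V/def2-TZVP//B3LYP-D3(BJ)/def2-SVP in the gas phase for the cyclobutyl member, 4.1 kcal/mol, is higher than that for the methoxycarbonyloxy member, -0.1 kcal/mol.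

How does the pair of barriers look by the method used for the geometries? The barrier in electronic energy above the separated molecules at B3LYP-D3(BJ)/def2-SVP in the gas phase for the cyclobutyl member, 22.2 kcal/mol, is higher than that for the methoxycarbonyloxy member, 20.1 kcal/mol.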